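`C[CH:5]=[C:2]=O.CC(C)(C)[CH:1]=[C:7]=O`

A methyl group sits on C5 and a tert-butyl group on C1 in the reaction drawn as `C[CH:5]=[C:2]=O.CC(C)(C)[CH:1]=[C:7]=O>>CC(C)(C)[C@H:1]1[C:2](=O)[C@H:5](C)[C:7]1=O`. Each of these two carbons also carries one hydrogen, and each is the substituted end of a ketene: C5 is doubly bonded to C2, and C1 is doubly bonded to C7. C2 and C7 are the carbonyl carbons, each holding oxygen by a double bond and carrying no alkyl group. The methyl-bearing ketene is `C[CH:5]=[C:2]=O`, and the tert-butyl-bearing ketene is `CC(C)(C)[CH:1]=[C:7]=O`. The product, `CC(C)(C)[C@H:1]1[C:2](=O)[C@H:5](C)[C:7]1=O`, is a four-membered carbocycle with two ketone groups. Going round it, one meets C1, C2, C5 and C7 in that order. C1 stands between C2 and C7, and C5 stands between the same two carbons, so each carbonyl carbon has the tert-butyl-bearing carbon on one side and the methyl-bearing carbon on the other. Two bonds form. The new bond C5-C7 joins the methyl-bearing carbon to the carbonyl carbon of the other ketene, and the new bond C2-C1 joins the tert-butyl-bearing carbon to the carbonyl carbon of the methyl ketene. C5-C2 drops to a single bond, and C1-C7 drops to a single bond. Both carbon-oxygen double bonds remain as drawn. C1 and C5 become stereocentres, and the drawing specifies both. The drawings settle these connections and leave the height of the barrier open. How high, then, is the saddle point that separates the complex of these two molecules from the dione?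

Each number in a solvent rests on single points at the gas-phase geometries, in electronic energy at B3LYP-D3(BJ)/def2-SVP, and is set against the gas phase; the barrier is counted from the complex of the two partners; up to 0.5 kcal/mol counts as about the same. For this step the calculation finds a barrier of 20.1 kcal/mol in the gas phase. The minima on either side of this saddle point are the complex of the two ketenes and the dione. The conductor-like model lowers the barrier by 6.2 kcal/mol in acetonitrile and lowers it by 3.3 kcal/mol in toluene. C1 and C5 are the dione's two ring carbons that carry a hydrogen. SMD lowers the barrier by 6.2 kcal/mol in acetonitrile and lowers it by 2.8 kcal/mol in toluene. C2 and C7 are the dione's two ring carbons that keep a double bond to oxygen. The conductor-like model and SMD lie within 0.5 kcal/mol of each other in the barrier, for each solvent. The charges are IAO charges. The labelled atoms are C1 and C5, the carbons bearing the tert-butyl and methyl groups, and C2 and C7, the carbonyl carbons; at them C5-C7 and C2-C1 form, and C5-C2 and C1-C7 each drop to a single bond. Signs aside, the labelled atoms bear 0.22 e less charge at the transition state than at the reactant end of the path. Take 100 steps computed alike whose labelled atoms bear over 0.10 e less charge, signs aside, at the transition state: acetonitrile in the conductor-like model lowers the barrier in 31 of them, leaves it about the same in 35 and raises it in 34; this step is among the 31 with the lower barrier; in SMD acetonitrile lowers this step's barrier.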